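Read as drawn, the step `[H]/N=[C:5](C)\[N+:2](NO)=[C-:9]/[H]>>[H]/N=[C:5](C)\[CH:9]=[N:2]/NO` has a methyl group and an imine nitrogen with its hydrogen on C5, a hydroxyamino group on N2, and a single hydrogen on C9. In this step a carbon-carbon bond forms and a carbon-nitrogen bond breaks; the steps of its class, steps that start from one molecule, taken from a public data set and computed anew, all share this pattern of bonds between the same elements. The sorting looks at the changing bonds and at which of them share an atom, at nothing beyond in the molecule; the members hold up to 10 non-hydrogen atoms. The reactant is one neutral molecule of seven non-hydrogen atoms with no ring, and it carries two formal charges on neighbouring atoms: N2 bears the positive charge and C9 the negative one, and a double bond joins these two atoms. N2 is the branch point of the molecule, with three neighbours: C5, C9 and the nitrogen of the hydroxyamino group. C5 is the imine carbon, doubly bonded to its nitrogen and singly bonded to the methyl carbon and to N2. C9 has two neighbours, N2 and its hydrogen. The reacting atoms are linked in the sequence C5, N2, C9. C5-N2 breaks and C5-C9 forms in the same step: the carbon C5, with its methyl group and imine nitrogen, leaves N2 for the neighbouring C9. New in the product is the carbon-carbon bond: C9 bears C5 and its hydrogen beside the double bond to N2, N2 has two neighbours, C9 and the hydroxyamino nitrogen, and neither atom carries a formal charge. The geometries come from B3LYP-D3(BJ)/def2-SVP; the barriers, electronic energies in the gas phase, count from the minimum at the reactant end of the path. From B3LYP/def2-SVP to B3LYP-D3(BJ)/def2-SVP this step's barrier goes from 42.5 kcal/mol to 42.7 kcal/mol: by +0.2 kcal/mol. Its class, 155 steps computed alike, has a median of +0.3 kcal/mol for that change, with eight of ten from -0.3 kcal/mol to +0.8 kcal/mol: this step lies inside that span. In the median the class hardly moves, by +0.3 kcal/mol: what matters is the allowance; take the barrier at B3LYP/def2-SVP of a next step computed alike and add the median of its class; the barrier at B3LYP-D3(BJ)/def2-SVP should lie within 0.6 kcal/mol of that: in the class itself that held for eight of ten or more of the steps. Taken as it is, this step's barrier at B3LYP/def2-SVP misses the one at B3LYP-D3(BJ)/def2-SVP by 0.2 kcal/mol; with the median added the sum reads 42.8 kcal/mol and misses by 0.1 kcal/mol: within the allowance. The 155 steps counted include this step.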